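`COC(=O)C[C:9]#[N+:2][S-:5].FC(F)(F)[N:6]=[CH2:3]`

Swap trifluoromethyl for cyanomethyl on N6: what does that do to the barrier of this ring closure, and where at the transition state does the swap show?

Trifluoromethyl member: `COC(=O)C[C:9]#[N+:2][S-:5].FC(F)(F)[N:6]=[CH2:3]>>COC(=O)C[C:9]1=[N:2][S:5][CH2:3][N:6]1C(F)(F)F`. Cyanomethyl member: `COC(=O)C[C:9]#[N+:2][S-:5].N#CC[N:6]=[CH2:3]>>COC(=O)C[C:9]1=[N:2][S:5][CH2:3][N:6]1CC#N`. The molecule carrying S5 is the same in both, and the one thing that differs is the group on N6. Two bonds form, C9-N6 and S5-C3, N6-C3 drops to a single bond, and C9-N2 drops from a triple to a double bond. The varied group stands directly on N6, an atom that gains a bond. C3, the atom that takes on S5, is the neighbour of N6.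

Questions to carry along: does the barrier move? Does C9-N6 respond, right at the group's own atom? Does S5-C3 respond, one atom away? Do the charges on N6 and S5 differ?

Conventions for these notes: what follows is electronic energy at ωB97M-V/def2-TZVP on geometries from B3LYP-D3(BJ)/def2-SVP in the gas phase, with each barrier counted from the separated molecules, wherever nothing else is named. In the calculation, from the trifluoromethyl member to the cyanomethyl member the barrier in electronic energy above the separated molecules at ωB97M-V/def2-TZVP//B3LYP-D3(BJ)/def2-SVP in the gas phase goes up by 1.2 kcal/mol, from -1.1 kcal/mol to 0.1 kcal/mol.

Now the transition states; the charges are IAO charges and the bond orders are of Wiberg's kind, in the IAO basis, at B3LYP-D3(BJ)/def2-SVP. The transition state is early in both members. Start at N6 and its new bond, C9-N6. The two members are about the same in the share of its change in bond order that C9-N6 has made, the charge on C9 and the charge on C3, all at the transition state.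

The next bond to ask about is S5-C3, at the neighbour of N6. Here the share of its change in bond order that S5-C3 has made at the transition state of the trifluoromethyl member, 36%, is larger than that at the transition state of the cyanomethyl member, 30%. Looking at the cyanomethyl member on its own, at the transition state of the cyanomethyl member, S5-C3 and C9-N6 are about equally far along.

Then the charges, beginning with the atom that carries the group: the charge on N6 at the transition state of the cyanomethyl member, -0.28 e, is more positive than that at the transition state of the trifluoromethyl member, -0.35 e. At the sulfur end of the forming ring, the charge on S5 at the transition state of the cyanomethyl member, -0.03 e, is more negative than that at the transition state of the trifluoromethyl member, 0.03 e.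

And where does each member end up once the ring is closed? The reaction energy in electronic energy between the separate, relaxed molecules of the two sides at ωB97M-V/def2-TZVP//B3LYP-D3(BJ)/def2-SVP in the gas phase for the cyanomethyl member, -53.0 kcal/mol, is lower than that for the trifluoromethyl member, -49.7 kcal/mol.

Which of these charges goes along with the barrier in this pair?

In this pair the lower barrier in electronic energy above the separated molecules at ωB97M-V/def2-TZVP//B3LYP-D3(BJ)/def2-SVP in the gas phase goes with the more positive charge on S5 at the transition state.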